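`C/C(c1cc(OC)cc(OC)c1)=C(\[C:1]([C:2]([NH:4][c:5]1[cH:6]ccc2c1nccc2)=[O:7])=C/c1ccccc1)C(OC)=O`

C2 holds the carbonyl oxygen O7 and bonds to C1, an alkene carbon that carries a benzylidene group and a second alkene with a methyl ester and a dimethoxyphenyl ring. N4 holds H4 and C5, a quinoline carbon beside the ring fusion, and C6 is the next ring carbon along.

`C/C(c1cc(OC)cc(OC)c1)=C(\[C:1]([C:2]([NH:4][c:5]1[cH:6]ccc2c1nccc2)=[O:7])=C/c1ccccc1)C(OC)=O`

The bond that turns is C2-N4. The motion is a turn about the bond from carbon to nitrogen of an N-aryl amide. Start and end share this drawing, and the labels tell them apart. The source of both geometries and energies is OrbMol v2, a neural network potential. In the starting form C5 stands on the side of O7, and in the final form H4 does.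

Given the structures, the kind of step and a remark on the starting form, and no number, the forecaster began with an ordinary secondary amide, with the hydrogen on C6 touching O7 weakly and H4 leaning toward the quinoline nitrogen, and judged this a well-stabilised minimum. Turning about C2-N4 had to break the overlap of the nitrogen lone pair with the carbonyl, and the forecaster took the cost for a simple secondary amide and marked it down. The lone pair was already shared with the aryl ring and the carbonyl was cross-conjugated with the benzylidene alkene, which weakened the amide at the start, while the twist eased crowding at C1. The aryl ring could also regain some overlap at the saddle, and the contact from H4 to the quinoline nitrogen seemed likely to survive. The final form looked costlier, with the quinoline pressed against the substituted C1 group and the contact to O7 lost, though stacking with nearby alkene or phenyl groups might repay part of that. At the saddle, the forecaster pictured C2-N4 losing its partial double-bond character and nitrogen turning pyramidal, which would stretch the axis.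

Counting starts at the starting minimum, with gas-phase electronic energy. The calculation gave a barrier of 12.8 kcal/mol. The barrier comes from a single initial conformer. For the barrier the guess came to 15.5 kcal/mol, 2.7 kcal/mol too high. The step ends 5.0 kcal/mol above its start. The forecast of 5.5 kcal/mol for the end minus the start ended up 0.5 kcal/mol too high. The same profile carries a barrier of 7.8 kcal/mol for the way back. Just one of the two paths over the top was computed.

Now for the shape, amide first. In the starting form C2-N4 is 1.36 Å, at the top of the barrier 1.44 Å, in the final form 1.38 Å. The guess for the axis at the saddle point, 1.43 Å, came out 0.01 Å too short. The sum of the three bond angles at N4 reads about 345° at the top of the barrier, against 360° in the starting form and 360° in the final form. At the top of the barrier C2-O7 measures 1.20 Å; it is 1.22 Å in the starting form and 1.21 Å in the final form. The torsion angle O7-C2-N4-H4 reads 69° at the top of the barrier, against about 170° in the starting form and about 15° in the final form. The torsion angle O7-C2-N4-C5 is about -5° in the starting form, -65° at the top of the barrier and about -160° in the final form. At the top of the barrier both groups on N4 lean toward O7, one on each face of the carbonyl plane. The twist about N4-C5 (zero when flat) reads about 35° at the top of the barrier, against about 5° in the starting form and about 10° in the final form. The group joined through C1-C2 turns as well. OrbMol v2 was fitted to ωB97M-V with def2-TZVPD.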